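Let us look at what is drawn on the board: `Br[C:7]([CH:5]=[CH2:3])=[CH2:8].C/[N:2]=[CH:1]/c1cc(F)cc(F)c1>>C[N:2]1[CH2:3][CH:5]=[C:7](Br)[CH2:8][C@@H:1]1c1cc(F)cc(F)c1`. Bromine sits on C7, an inner carbon of the diene, and the methylene end C8 stands right beside it. The neighbouring inner carbon, C5, carries a hydrogen and leads on to the other methylene end, C3. In the imine, N2 carries a methyl group, and C1 carries a hydrogen and an aryl ring with two fluorines.

As drawn, from left to right, this step is a hetero-Diels-Alder reaction of a diene with a heterodienophile.

Two bonds form, C8-C1 and C3-N2, and the product holds a six-membered ring. C7-C5 rises to a double bond, while C8-C7, C5-C3 and C1-N2 each drop to a single bond. The transition state is exo, and at the saddle point the reacting atoms form a ring of six atoms.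

The geometries come from B3LYP-D3(BJ)/def2-SVP: the saddle point and the minima on both sides are optimised there, and every other level is a single point on those structures. How high does this saddle point stand above the separated molecules? How far does that number differ from level to level, and what happens to the reaction energy?

The setting, unless another is named: electronic energy, B3LYP-D3(BJ)/def2-SVP, the gas phase, with a barrier measured from the separated molecules.

We take the levels one functional after another, and the change of basis set comes at the end. For the opening entry, going from B3LYP-D3(BJ)/def2-SVP to B3LYP/def2-SVP//B3LYP-D3(BJ)/def2-SVP, in electronic energy in the gas phase, raises the barrier, counted from the separated molecules, by 10.9 kcal/mol. Next on the board, going from B3LYP-D3(BJ)/def2-SVP to PBE0-D3(BJ)/def2-SVP//B3LYP-D3(BJ)/def2-SVP, in electronic energy in the gas phase, lowers the barrier, counted from the separated molecules, by 1.9 kcal/mol. The third entry brings another functional: going from B3LYP-D3(BJ)/def2-SVP to ωB97X-D/def2-SVP//B3LYP-D3(BJ)/def2-SVP, in electronic energy in the gas phase, raises the barrier, counted from the separated molecules, by 3.3 kcal/mol. Our final entry also brings the other basis set: going from B3LYP-D3(BJ)/def2-SVP to ωB97M-V/def2-TZVP//B3LYP-D3(BJ)/def2-SVP, in electronic energy in the gas phase, raises the barrier, counted from the separated molecules, by 6.8 kcal/mol.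

Now we write down the barriers themselves, in the same order, beginning from the geometry's own level. The calculation gives a barrier of 14.0 kcal/mol at B3LYP-D3(BJ)/def2-SVP in the gas phase, in electronic energy, above the separated molecules. Next we have a barrier of 24.9 kcal/mol at B3LYP/def2-SVP//B3LYP-D3(BJ)/def2-SVP in the gas phase, in electronic energy, above the separated molecules. The following entry is a barrier of 12.1 kcal/mol at PBE0-D3(BJ)/def2-SVP//B3LYP-D3(BJ)/def2-SVP in the gas phase, in electronic energy, above the separated molecules. Then we write a barrier of 17.3 kcal/mol at ωB97X-D/def2-SVP//B3LYP-D3(BJ)/def2-SVP in the gas phase, in electronic energy, above the separated molecules. The column closes with a barrier of 20.8 kcal/mol at ωB97M-V/def2-TZVP//B3LYP-D3(BJ)/def2-SVP in the gas phase, in electronic energy, above the separated molecules.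

Now the reaction energies, again in that order. We begin this column with a -32.2 kcal/mol reaction energy at B3LYP-D3(BJ)/def2-SVP in the gas phase, in electronic energy, between the separate, relaxed molecules of the two sides. Beneath it we put a -22.8 kcal/mol reaction energy at B3LYP/def2-SVP//B3LYP-D3(BJ)/def2-SVP in the gas phase, in electronic energy, between the separate, relaxed molecules of the two sides. The third line carries a -42.1 kcal/mol reaction energy at PBE0-D3(BJ)/def2-SVP//B3LYP-D3(BJ)/def2-SVP in the gas phase, in electronic energy, between the separate, relaxed molecules of the two sides. The fourth line carries a -40.4 kcal/mol reaction energy at ωB97X-D/def2-SVP//B3LYP-D3(BJ)/def2-SVP in the gas phase, in electronic energy, between the separate, relaxed molecules of the two sides. At the foot of the board stands a -33.9 kcal/mol reaction energy at ωB97M-V/def2-TZVP//B3LYP-D3(BJ)/def2-SVP in the gas phase, in electronic energy, between the separate, relaxed molecules of the two sides.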